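The structures of `C([CH:8]=[CH2:4])Oc1c(ccc([c:3]1)C[C@H]1OC(c2c1cc(OC)c(OC)c2)=O)N(CC)CC>>[c:3]12c(c(N(CC)CC)ccc1C[C@@H]1c3cc(c(OC)cc3C(O1)=O)OC)OC[C@@H:8]2[CH2:4]` place an open valence on the ring carbon C3. One ring neighbour of C3 carries the oxygen of the allyl ether, and the other carries the methylene that links the ring to the lactone. The diethylamino group stands on the ring carbon next to the one bearing that oxygen. C8 is the inner alkene carbon, joined to the ether methylene, and C4 is the terminal alkene carbon.

As drawn, the step is an attack of an aryl radical on an allyl group that makes a five-membered ring. The bond C8-C3 forms, and C4-C8 falls to a single bond.

The forecaster reasoned that the aryl radical is very reactive, with its unpaired electron in an in-plane orbital. It reasoned that the new carbon-carbon bond is much stronger than the pi bond lost, so the step should be strongly exothermic. The transition state should therefore be early, with a long forming bond. The forecaster judged that the tether holds the alkene near C3. It expected the tightening of the ring and the freezing of the allyl chain to add to the barrier.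

The optimised transition state has C8-C3 measuring 2.36 Å at the saddle and a C4-C8 distance of 1.34 Å at the saddle. On the reactant side stands a C4-C8 distance of 1.32 Å at the path's start. The product side has C4-C8 measuring 1.49 Å at the path's product end and a C8-C3 distance of 1.53 Å at the path's product end. On the forming bond, the blind guess of 2.32 Å for C8-C3 at the saddle point ended up 0.04 Å too short.

For the energies, the scale is gas-phase free energy (low modes after Grimme, 298 K, 1 atm), from the minimum on the reactant side. Both energies and geometries were computed with the neural network potential OrbMol v2. The calculation gives a 3.2 kcal/mol barrier. The blind guess of 6.0 kcal/mol for the barrier proved 2.8 kcal/mol too high. For the step as a whole, the computed result is a reaction energy of -33.7 kcal/mol between the path's two minima. The path started from one starting conformer. The potential imitates ωB97M-V/def2-TZVPD.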